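`CC[C:7](/C=[CH:1]\[C:4](=O)[NH2:2])=[O:3]`

Before any number is believed, the bonds have to be counted. Two bonds form, C7-C1 and O3-H2. Two bonds break, C4-C1 and N2-H2. The whole change reads `CC[C:7](/C=[CH:1]\[C:4](=O)[NH2:2])=[O:3]>>CC[C:7]1([OH:3])C=[CH:1]1.O=[C:4]=[NH:2]`.

What do the drawn structures say? In the reactant `CC[C:7](/C=[CH:1]\[C:4](=O)[NH2:2])=[O:3]` the ketone carbon C7 and the amide carbon C4 stand at the two ends of an alkene. H2 sits on the amide nitrogen N2. In the products, C7 is joined to C1, so a ring of three carbon atoms closes in `CC[C:7]1([OH:3])C=[CH:1]1`. C7-O3 drops to a single bond, and O3 now carries the former H2. The amide carbon leaves with its nitrogen and oxygen as `[NH:2]=[C:4]=O`, where C4-N2 rises to a double bond. At the saddle point the reacting atoms form a ring of six atoms.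

How high is the climb to that saddle point? A number means nothing until its convention is fixed. In what follows, energies are given in electronic energy at B3LYP-D3(BJ)/def2-SVP in the gas phase, unless something else is named, and a barrier is counted from the minimum at the reactant end of the path. The saddle point and the minima on both sides were optimised at that level, and there the calculation finds an 89.9 kcal/mol barrier in electronic energy above the minimum at the reactant end of the path at B3LYP-D3(BJ)/def2-SVP in the gas phase. Where does the path end? The products come out with a 60.8 kcal/mol reaction energy in electronic energy between the minima at the two ends of the path at B3LYP-D3(BJ)/def2-SVP in the gas phase.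

A sceptic then asks how much of this depends on the level chosen. What remains when the dispersion term is taken away? Single points on the same optimised structures yield a 91.4 kcal/mol barrier in electronic energy above the minimum at the reactant end of the path at B3LYP/def2-SVP//B3LYP-D3(BJ)/def2-SVP in the gas phase. Said as a shift, at B3LYP-D3(BJ)/def2-SVP, in electronic energy, the D3(BJ) dispersion term lowers the barrier, counted from the minimum at the reactant end of the path, by 1.5 kcal/mol. For the products, that same level returns a 60.4 kcal/mol reaction energy in electronic energy between the minima at the two ends of the path at B3LYP/def2-SVP//B3LYP-D3(BJ)/def2-SVP in the gas phase.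

What does a level with another functional and another basis set make of the same structures? The climb is now an 89.9 kcal/mol barrier in electronic energy above the minimum at the reactant end of the path at ωB97M-V/def2-TZVP//B3LYP-D3(BJ)/def2-SVP in the gas phase. The end of the path stands at a 55.3 kcal/mol reaction energy in electronic energy between the minima at the two ends of the path at ωB97M-V/def2-TZVP//B3LYP-D3(BJ)/def2-SVP in the gas phase. And how does this barrier compare with the one from the geometry's own level? In the calculation, set against B3LYP-D3(BJ)/def2-SVP, ωB97M-V/def2-TZVP//B3LYP-D3(BJ)/def2-SVP moves the barrier, counted from the minimum at the reactant end of the path, by 0.0 kcal/mol, which counts as about the same, both in electronic energy in the gas phase.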